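`C[Si](C)(C)C[C@H:5]1[CH:2]=[CH:8][CH2:4][N:9]=[N:7]1`

Two bonds have to break, C5-N7 and C4-N9, and these are the links between the ring carbons and the two ring nitrogens. The starting material `C[Si](C)(C)C[C@H:5]1[CH:2]=[CH:8][CH2:4][N:9]=[N:7]1` is a six-membered ring with two adjacent nitrogens and a trimethylsilylmethyl group on a ring carbon. Going round the ring, the atoms run C5, C2, C8, C4, N9, N7, and C5 bears that group. As the ring opens, C5-C2 rises to a double bond, C8-C4 rises to a double bond, N7-N9 rises to a triple bond, and C2-C8 drops to a single bond. N9 and N7 leave as `N#N`, and the four ring carbons end up in the diene `C=C/C=C\C[Si](C)(C)C`. One molecule goes in and two come out.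

How high is the saddle point of this step? Is that height the same in electronic energy, with zero-point energy, in enthalpy and in free energy? And does it move with the handling of the low modes and the standard state? Before I compare a barrier with anything, I want to know which kind of energy stands behind it.

To set the terms, the level is ωB97M-V/def2-TZVP//B3LYP-D3(BJ)/def2-SVP in the gas phase and the energies are given in electronic energy, unless something else is named; a barrier is counted from the reactant at its lowest located minimum. The ring opening carries a barrier of 16.0 kcal/mol in electronic energy above the reactant at its lowest located minimum at ωB97M-V/def2-TZVP//B3LYP-D3(BJ)/def2-SVP in the gas phase. That figure comes straight from the structures, with no vibrations in it. Vibrations come in next.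

With the zero-point term included, the step has a barrier of 14.2 kcal/mol in electronic energy with zero-point energy above the reactant at its lowest located minimum at ωB97M-V/def2-TZVP//B3LYP-D3(BJ)/def2-SVP in the gas phase. The next kind of energy is enthalpy, and there the step shows a barrier of 14.5 kcal/mol in enthalpy above the reactant at its lowest located minimum at ωB97M-V/def2-TZVP//B3LYP-D3(BJ)/def2-SVP in the gas phase.

For this ring opening the calculation also has a barrier of 13.5 kcal/mol in free energy (harmonic, 1 atm) above the reactant at its lowest located minimum at ωB97M-V/def2-TZVP//B3LYP-D3(BJ)/def2-SVP in the gas phase. The free energy of activation is the gap between the saddle point and the reactant on that scale, the figure that goes into the rate of a step. Put as a shift, going from electronic energy to free energy (harmonic, 1 atm) at B3LYP-D3(BJ)/def2-SVP in the gas phase lowers the barrier, counted from the reactant at its lowest located minimum, by 2.5 kcal/mol.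

The low vibrational modes can also be treated after Grimme, and that version gives the step a barrier of 13.7 kcal/mol in free energy (low modes after Grimme, 1 atm) above the reactant at its lowest located minimum at ωB97M-V/def2-TZVP//B3LYP-D3(BJ)/def2-SVP in the gas phase.

The remaining choice is the standard state. Moved to the molar standard state, the harmonic treatment gives a barrier of 13.5 kcal/mol in free energy (harmonic, 1 M) above the reactant at its lowest located minimum at ωB97M-V/def2-TZVP//B3LYP-D3(BJ)/def2-SVP in the gas phase. The version with the low modes after Grimme comes to a barrier of 13.7 kcal/mol in free energy (low modes after Grimme, 1 M) above the reactant at its lowest located minimum at ωB97M-V/def2-TZVP//B3LYP-D3(BJ)/def2-SVP in the gas phase.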